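Which bonds have to be made and broken in `O=[C:1]=[CH2:3].CC(C)(C(F)(F)F)[C:8]#[CH:4]>>CC(C)(C(F)(F)F)[C:8]1=[CH:4][C:1](=O)[CH2:3]1`, and what barrier goes with them?

As drawn, from left to right, this step is a [2+2] cycloaddition of a ketene with an alkyne to a cyclobutenone.

Let us take it slowly, from the drawing. Two bonds have to be made, C3-C8 and C1-C4. None of the drawn bonds is broken outright: C3-C1 drops to a single bond, and C4-C8 is a triple bond in the alkyne and a double bond in the product. In the ketene `[CH2:3]=[C:1]=O`, C1 is the central carbon, double-bonded to oxygen on one side and to C3 on the other, and C3 is a methylene end. The alkyne `[CH:4]#[C:8]C(C)(C)C(F)(F)F` is terminal: C4 carries one hydrogen, and C8 carries a carbon that bears two methyl groups and a trifluoromethyl group. The new bonds pair the methylene end C3 with the substituted alkyne carbon C8, and the carbonyl carbon C1 with the hydrogen-bearing alkyne carbon C4. In the product `CC(C)([C:8]1=[CH:4][C:1](=O)[CH2:3]1)C(F)(F)F`, the ring runs from C1 through C3, C8 and C4, with the carbonyl group at C1.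

Barriers are heights above the separated molecules; no structure was relaxed in a solvent model: each such model acts on the gas-phase geometries as they are; the barriers told here are electronic energies, all at B3LYP-D3(BJ)/def2-SVP. From the gas phase to a conductor-like polarizable continuum model of toluene this step's barrier goes from 22.6 kcal/mol to 21.7 kcal/mol; the shift with the change of medium is -0.9 kcal/mol. Among the steps counted for the class, 102 in all, the shifts centre on a median of -0.9 kcal/mol, with eight of ten inside -1.5 kcal/mol to -0.2 kcal/mol; this step is one of the counted; it lies within that span. Turning to a further step of this class, the estimate of the barrier in the conductor-like model of toluene is the value in the gas phase less 0.9 kcal/mol; that estimate has a margin of 0.7 kcal/mol, the farthest that the span runs from its median; what the margin covers is the shift's spread among the counted steps, not a model's error; at 0.7 kcal/mol the margin is over half of the median's 0.9 kcal/mol: the rule says which way the barrier shifts rather than how far. For the step at hand, 22.6 kcal/mol less 0.9 kcal/mol gives 21.7 kcal/mol, the very value computed in the conductor-like model of toluene, to the tenth; had nothing been taken off, 0.9 kcal/mol would lie between the two.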